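What could the forecaster see, and what not? It had the drawn structures, the list of bonds that change, and the question; it had no number. The reactant is `C=[CH:7][C@H:2](C)[C@:9](C)(N)[OH:8]`. C9 carries a methyl group, an amino group and the hydroxyl oxygen O8. Its neighbour C2 carries a methyl group and the vinyl carbon C7. The products are `C/[C:9](N)=[CH:2]/C` and `C=[CH:7][OH:8]`. Setting the pictures side by side, C7-O8 forms, C2-C7 breaks, C9-O8 breaks, and C9-C2 rises to a double bond. The reacting atoms are C2, C7, O8 and C9.

How high should the barrier be? The forecaster reasoned that a four-centre exchange of partners would be costly. It reasoned that the amino group on C9 could take up positive charge when the hydroxyl group leaves, and that this should bring the cost down from the usual range for such exchanges. How long should the breaking bonds be? The forecaster expected the carbon-oxygen bond at C9 to be strongly stretched, with the amino group helping. The forecaster thought that the carbon-carbon bond to the vinyl group would be stretched as well, though to a milder degree. Where should the transition state lie? The forecaster argued that one bond would be largely broken and the other substantially stretched, and that the products should lie above the reactant. It concluded that the transition state would be late.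

What has to be known before any number is read is where the numbers come from.

The saddle point and the energies are the RGD1 data set's: electronic energies at B3LYP-D3/TZVP in the gas phase, each side as the set optimised it, each molecule on its own. The set assigned the saddle point to this reaction with a trained classifier and reports no path followed from it at a DFT level. Bond orders (Wiberg, IAO basis) and IAO charges are ours, at B3LYP-D3(BJ)/def2-SVP on the set's geometries.

The bond to the leaving oxygen is the one to ask about now. The optimised saddle point has a C9-O8 distance of 2.23 Å at the transition state. On this length, the forecast of 2.25 Å for C9-O8 is 0.02 Å longer than the calculated value and counts as a hit. How much bonding remains there? The answer is a bond order of 0.22 for C9-O8, and C9-O8 has made 77% of its change in bond order.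

Next comes the carbon-carbon bond that the products lack. In the computed geometry one finds a C2-C7 distance of 1.58 Å at the transition state. The forecast of 1.90 Å for C2-C7 is 0.32 Å longer than the calculated value. Does the bond order tell the same as the length? The bond order of C9-O8 at the transition state, 0.22, is smaller than that of C2-C7, 0.88. As a share of its change, C2-C7 has made 12% of its change in bond order at the transition state. For these two breaking bonds, at the transition state, C2-C7 is less advanced than C9-O8.

What of the new bond from the oxygen to the vinyl carbon? The saddle point shows a C7-O8 distance of 1.72 Å at the transition state and a bond order of 0.54 for C7-O8. In terms of progress, C7-O8 has made 50% of its change in bond order, and C7-O8 is further along than C2-C7 at the transition state. The bond between the two carbons of the coming enamine has a bond order of 1.04 for C9-C2 at the transition state.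

How evenly do the bonds share the change? The analysis gives a synchronicity of 0.63 at the transition state. Over the set of bonds, the three forming and breaking bonds have made 46% of their change in bond order on average at the transition state. Concerning the place of the saddle point between the two sides, the blind forecast that the transition state would be late does not hold: this is a central transition state.

Only the energies remain to be asked for. How do the two sides compare? Between reactant and products stands a 19.4 kcal/mol reaction energy. What does the back reaction have to climb? The data set yields a reverse barrier above the separate products that comes to 47.8 kcal/mol. And the forward climb itself? The calculation finds a barrier of 67.2 kcal/mol above the reactant. For that height, the blind forecast of 85.0 kcal/mol for the barrier lies 17.8 kcal/mol over the calculated value.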